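Bonds to track in `COC(=O)CS(=O)(=O)[N:4]=[S@@:5](C)[CH2:6][CH3:9]>>[CH2:9]=[CH2:6].COC(=O)CS(=O)(=O)[NH:4][S:5]C`: H9-N4, H9-C9 and C6-S5.

As drawn, from left to right, this step is a syn elimination of a sulfilimine over five centres, the nitrogen taking the beta hydrogen, giving an alkene and a sulfenamide.

H9-N4 is the new bond on the product side, and H9-C9 and C6-S5 are gone. H9 passes from C9 to N4. C9-C6 rises to a double bond.

Left side: one molecule, the sulfilimine `[CH3:9][CH2:6][S@:5](C)=[N:4]S(=O)(=O)CC(=O)OC`. S5 carries a methyl group, an ethyl group and N4, with a double bond to N4 as drawn, and the drawing marks S5 as a stereocentre. In the ethyl group, C6 is the methylene end, bonded to S5, and C9 is the methyl end, which carries H9. N4 has no hydrogen on this side. Its other partner is a sulfonyl sulfur, which bears two oxygens and a methylene group carrying a methyl ester.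

Right side: two molecules. The alkene `[CH2:9]=[CH2:6]` is ethene, built on C9 and C6, each a methylene end. The sulfenamide `COC(=O)CS(=O)(=O)[NH:4][S:5]C` keeps the rest: N4 bears the former H9, S5 and the sulfonyl sulfur, while S5 bears N4 and the methyl group, with no stereo mark. The sulfur-nitrogen bond between those two atoms is drawn double on the left and single on the right.

Only the level of the energy changes: the geometries are those of B3LYP-D3(BJ)/def2-SVP; each reaction energy is taken between the separate, relaxed molecules of the two sides; electronic energies in the gas phase are used throughout.

From B3LYP-D3(BJ)/def2-SVP to B3LYP-D3(BJ)/def2-TZVP this step's reaction energy goes from 2.9 kcal/mol to 7.2 kcal/mol; the shift is +4.3 kcal/mol.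

Over 39 counted steps of this class, shifts run from +2.1 kcal/mol to +4.9 kcal/mol in eight cases of ten, with a median of +3.2 kcal/mol; this step is among those counted and lies inside that span.

Given a further step of the class, add 3.2 kcal/mol to the value at B3LYP-D3(BJ)/def2-SVP, and the result estimates its reaction energy at B3LYP-D3(BJ)/def2-TZVP, allowing 1.7 kcal/mol (how far the span above reaches from its median); the margin tells how well the one level can stand in for the other in this class, not how accurate either is.

This step by the rule: 2.9 kcal/mol plus 3.2 kcal/mol comes to 6.1 kcal/mol, where B3LYP-D3(BJ)/def2-TZVP gives 7.2 kcal/mol; the difference, 1.1 kcal/mol, is inside the margin.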